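`C[N:9]=[N+:1]=[N-:3].C[C:4](C)=[CH2:5]>>C[N:9]1[N:1]=[N:3][CH2:5][C:4]1(C)C` and `Fc1ccc([N:9]=[N+:1]=[N-:3])cc1.C[C:4](C)=[CH2:5]>>C[C:4]1(C)[N:9](c2ccc(F)cc2)[N:1]=[N:3][CH2:5]1`.

One class holds both reactions shown: taken from left to right as drawn, either one is a 1,3-dipolar cycloaddition of an azide to an alkene.

One change separates the two reactions: the group on N9, a methyl group in the methyl member, a 4-fluorophenyl ring in the 4-fluorophenyl member. Left-hand side of each: two molecules. One is an organic azide, the chain N9, N1, N3, with a formal plus charge on N1 and a formal minus charge on N3. The other is an alkene, C4 double-bonded to C5, with two methyl groups on C4 and C5 as a methylene end. Right-hand side of each: one molecule, a five-membered ring of N9, N1, N3, C5 and C4, with no formal charges. New on the right, in both members: the N9-C4 bond and the N3-C5 bond, which close the ring. Gone from the left: N9-N1 drops to a single bond, C4-C5 drops to a single bond, and the formal charges disappear. Where the group sits: directly on N9 on both sides, an atom whose bonds change. In the azide it stands at the end of the chain; in the ring, N9 carries it between N1 and C4. In the 4-fluorophenyl member a ring carbon holds the bond to N9, and the fluorine stands on the ring carbon opposite, away from the atoms whose bonds change.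

The four numbers rest on the structures optimised at B3LYP-D3(BJ)/def2-SVP; only the level changes; the reaction energies stay electronic and in the gas phase; a reaction energy is, for both members, the difference between the separate, relaxed molecules of the two sides, left-hand side subtracted from right-hand side; lower means further towards the negative; at 1.0 kcal/mol or less apart, two reaction energies are too close to call.

At B3LYP-D3(BJ)/def2-SVP, -27.8 kcal/mol is computed as the reaction energy of the methyl member, -25.2 kcal/mol as that of the 4-fluorophenyl member; the two differ by 2.6 kcal/mol, with the methyl member the lower.

The reaction energies at ωB97M-V/def2-TZVP are -31.1 kcal/mol (the methyl member) and -29.2 kcal/mol (the 4-fluorophenyl member); the methyl member's reaction energy is the lower of the two, by 1.9 kcal/mol.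

The 4-fluorophenyl member's reaction energy less the methyl member's equals the energy of an exchange on paper, in which the 4-fluorophenyl member's reaction runs forwards and the methyl member's backwards.

From B3LYP-D3(BJ)/def2-SVP to ωB97M-V/def2-TZVP, -3.3 kcal/mol is the shift of the methyl member's reaction energy and -4.0 kcal/mol that of the 4-fluorophenyl member's; that takes the difference from +2.6 kcal/mol to +1.9 kcal/mol: a change of 0.7 kcal/mol.

For 490 pairs from 505 reactions of the class, a pair's difference changes by a median of 0.4 kcal/mol, against 2.9 kcal/mol for a reaction energy alone, both as sizes; in eight pairs out of ten the change is 0.9 kcal/mol or less; a lower member is named at B3LYP-D3(BJ)/def2-SVP in 350 pairs; at ωB97M-V/def2-TZVP that member stays lower in 297, gives way in 3, and the call is too close in 50; that count includes this pair.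

For a pair of the class that was not counted, no correction is applied: the difference at B3LYP-D3(BJ)/def2-SVP is taken over at ωB97M-V/def2-TZVP, and eight times out of ten that misses by 0.9 kcal/mol or less; the ranking is kept in 297 of 350 ranked pairs; the 0.4 kcal/mol of a difference compares with 2.9 kcal/mol for a reaction energy on its own: at least double; what is measured is the change of level, not the error of either level.

This pair: a change of 0.7 kcal/mol in the difference, within the 0.9 kcal/mol that covers eight pairs in ten; at B3LYP-D3(BJ)/def2-SVP as at ωB97M-V/def2-TZVP, the lower reaction energy belongs to the methyl member.

How often such an estimate holds was counted on some computed cases of the class; for further cases it may hold less often.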